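The forecaster could see the two drawn structures, the list of bonds that change, and the method that was going to be used. It could see no energy, no length and no geometry of the saddle point. The reactant is `C=[C:9]([C:2](C)=O)[CH:1]=[C:4](N)N` and the product is `C=[C:9]=[CH:1][C:4](N)(N)[C:2](C)=O`. Read off the drawings, the job is simple to state. The acetyl group hangs on C9 through its carbonyl carbon C2. In the product the same carbonyl carbon sits on C4, the carbon that bears the two amino groups. C2-C9 breaks and C2-C4 forms. C9-C1 rises to a double bond, and that gives an allene with the methylene end already attached to C9. C4-C1 drops to a single bond. The acetyl group thus travels across the three-carbon chain C9, C1, C4 in the same step.

The forecaster reasoned, mistakenly, that the two amino groups would push electron density toward C4 and make it eager to attack the carbonyl carbon, when in fact they make C1 the nucleophilic end of the C4-C1 double bond. It reasoned that the carbonyl group could take up the negative charge building while the old bond lets go. A saddle point with separated charges was expected, and the forecaster thought that this would bring the barrier down well below that of a plain acyl shift. The forecaster judged that the product would give up the conjugation of the reactant, and it expected the allene and the quaternary carbon next to the ketone to cost energy as well. The step should therefore cost energy overall, in the forecaster's view. The forecaster inferred that such a step should have its saddle point toward the product side. The new bond was expected to be already somewhat shorter than the stretched old one.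

Now to the optimised saddle point, starting with the geometry. There the reacting atoms C2, C9, C1 and C4 form a ring of four atoms, with the carbonyl carbon held between its old and its new partner. For the new bond the optimised structure has a C2-C4 distance of 2.00 Å at the transition state. The forecast of 1.95 Å for C2-C4 came out 0.05 Å too short, which counts as a hit. The old bond starts from a C2-C9 distance of 1.51 Å at the reactant end of the path, and the saddle point shows a C2-C9 distance of 2.02 Å at the transition state. On this second distance, the forecast of 2.10 Å for C2-C9 came out 0.08 Å too long, which counts as a hit.

The next question is what this crossing costs. For everything that comes now, energies are given in electronic energy at ωB97M-V/def2-TZVP//B3LYP-D3(BJ)/def2-SVP in the gas phase, unless something else is named, and a barrier is counted from the minimum at the reactant end of the path. The climb to the four-atom ring comes out as a barrier of 86.4 kcal/mol in electronic energy above the minimum at the reactant end of the path at ωB97M-V/def2-TZVP//B3LYP-D3(BJ)/def2-SVP in the gas phase. The blind forecast of 38.0 kcal/mol for the barrier in electronic energy above the minimum at the reactant end of the path at ωB97M-V/def2-TZVP//B3LYP-D3(BJ)/def2-SVP in the gas phase came out 48.4 kcal/mol too low. Across the whole step the calculation gives a reaction energy of 21.5 kcal/mol in electronic energy between the minima at the two ends of the path at ωB97M-V/def2-TZVP//B3LYP-D3(BJ)/def2-SVP in the gas phase.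

What remains is where on the way from reactant to product the saddle point lies. A word on the yardstick: bond orders are Wiberg bond orders in the IAO basis and charges are IAO charges, at B3LYP-D3(BJ)/def2-SVP. By that yardstick, C2-C4 stands at 47% of its change in bond order at the transition state, and C2-C9 stands at 60% of its change in bond order. Over the pair, on average the two forming and breaking bonds stand at 54% of their change in bond order. As to the position along the path, the blind forecast that the transition state would be late does not hold: the saddle point is central.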